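Notes to self: one group swapped on a diene, everything else kept. The reaction as drawn, trimethylsilyl member: `C[Si](C)(C)/[CH:2]=[CH:5]/[CH:1]=[CH2:7].N#C[C:9]#[CH:3]>>C[Si](C)(C)[C@@H:2]1[CH:5]=[CH:1][CH2:7][CH:3]=[C:9]1C#N`. Reading the drawing: C2, one end of the diene, carries the trimethylsilyl group, and C7, the other end, is a bare methylene. On the alkyne `[CH:3]#[C:9]C#N`, C9 carries the cyano group and C3 carries a hydrogen. The second member is the same reaction with the diene `[CH2:7]=[CH:1]/[CH:5]=[CH:2]/C(C)(C)C`, where a tert-butyl group stands on C2. C7-C3 and C2-C9 form, and a six-membered ring closes. Along the diene chain, C1-C5 rises to a double bond, C7-C1 drops to a single bond and C5-C2 drops to a single bond, while on the alkyne C3-C9 drops from a triple to a double bond. The swapped group therefore sits directly on an atom that gains a new bond, and that bond runs to the carbon with the cyano group.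

The forecaster reasoned that both groups would push electrons into the diene. It reasoned that the silicon-carbon bonds would mix with the diene more strongly and make the trimethylsilyl diene the more nucleophilic partner. It argued that the methyls of the tert-butyl group would stand close to C2 and get in the way of C2-C9, while the longer silicon-carbon bond should carry the other group's methyls away from that spot. The forecaster concluded that the trimethylsilyl member should have the lower barrier and guessed a size for the gap.

The level is ωB97M-V/def2-TZVP//B3LYP-D3(BJ)/def2-SVP in the gas phase, the energies are given in electronic energy and a barrier is counted from the separated molecules, unless something else is named. The blind forecast that the trimethylsilyl member would have the lower barrier holds: the barrier in electronic energy above the separated molecules at ωB97M-V/def2-TZVP//B3LYP-D3(BJ)/def2-SVP in the gas phase for the trimethylsilyl member, 19.4 kcal/mol, is lower than that for the tert-butyl member, 20.7 kcal/mol. As to the size, the blind forecast of 1.5 kcal/mol for the gap by which the trimethylsilyl member would lie below the other, both barriers taken in electronic energy above the separated molecules at ωB97M-V/def2-TZVP//B3LYP-D3(BJ)/def2-SVP in the gas phase, came out 0.2 kcal/mol too large, which counts as a hit. For reference, the barrier in electronic energy above the separated molecules at ωB97M-V/def2-TZVP//B3LYP-D3(BJ)/def2-SVP in the gas phase of the tert-butyl member lies 1.3 kcal/mol above that of the trimethylsilyl member. Beside that, the barrier in electronic energy above the separated molecules at B3LYP-D3(BJ)/def2-SVP in the gas phase for the tert-butyl member, 12.9 kcal/mol, is higher than that for the trimethylsilyl member, 11.2 kcal/mol.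

Now the two transition states, one bond at a time. The bond orders are of Wiberg's kind, in the IAO basis and the charges are IAO charges, at B3LYP-D3(BJ)/def2-SVP. The swap was made on C2, and the bond to ask about next is C2-C9. C2-C9 at the transition state of the trimethylsilyl member, 2.67 Å, is shorter than that bond at the transition state of the tert-butyl member, 2.77 Å. Then the unsubstituted end of the diene and the alkyne carbons: the two members are about the same in the C7-C3 distance, the charge on C7, the charge on C3 and the charge on C9, all at the transition state. Taking the trimethylsilyl member on its own, at the transition state of the trimethylsilyl member, C2-C9 is less advanced than C7-C3, with C7-C3 at 2.07 Å and C2-C9 at 2.67 Å at the transition state of the trimethylsilyl member. Now the tert-butyl member: C7-C3 is further along than C2-C9 at the transition state of the tert-butyl member, with C7-C3 at 2.05 Å and C2-C9 at 2.77 Å at the transition state of the tert-butyl member. The transition state is early in both members.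

Next the atom that carries the group: the charge on C2 at the transition state of the trimethylsilyl member, -0.37 e, is more negative than that at the transition state of the tert-butyl member, -0.07 e. Where the step ends, the reaction energy in electronic energy between the separate, relaxed molecules of the two sides at ωB97M-V/def2-TZVP//B3LYP-D3(BJ)/def2-SVP in the gas phase for the tert-butyl member, -66.1 kcal/mol, is higher than that for the trimethylsilyl member, -69.0 kcal/mol.

And the C2-C9 distance at the transition state, how does it go with the barrier in this pair?

In this pair the lower barrier in electronic energy above the separated molecules at ωB97M-V/def2-TZVP//B3LYP-D3(BJ)/def2-SVP in the gas phase goes with the shorter C2-C9 distance at the transition state.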